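`N#Cc1cccc([C@H:3]2[CH2:2][C@@H:6]3[CH:8]=[CH:5][C@H:7]2[CH:11]=[CH:4]3)c1`

The aryl ring sits on C3, with its cyano group meta to that carbon, and C2 next door is a plain methylene carrying two hydrogens, in the step `N#Cc1cccc([C@H:3]2[CH2:2][C@@H:6]3[CH:8]=[CH:5][C@H:7]2[CH:11]=[CH:4]3)c1>>N#Cc1cccc([CH:3]=[CH2:2])c1.[cH:6]1[cH:8][cH:5][cH:7][cH:11][cH:4]1`. The step drawn here, read from left to right, is a retro-Diels-Alder loss of an alkene from a bicyclooctadiene to an arene.

The left side is one molecule, `N#Cc1cccc([C@H:3]2[CH2:2][C@H:6]3[CH:4]=[CH:11][C@@H:7]2[CH:5]=[CH:8]3)c1`: a bicyclic carbon frame with the cyanophenyl group as its one substituent. Its two bridgeheads are C6 and C7, each a ring carbon with one hydrogen. Three bridges run between them: C8 and C5 joined by a double bond, C11 and C4 joined by a second double bond, and the saturated pair C2 and C3. C2 is attached to bridgehead C6, and C3 to bridgehead C7. Any two of the bridges make a six-membered ring with the bridgeheads.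

The right side holds two separate molecules. One is `[CH2:2]=[CH:3]c1cccc(C#N)c1`, a styrene whose vinyl group is made of C3 and C2, with C3 bearing the ring and C2 as the terminal methylene. The other is benzene, `[cH:6]1[cH:8][cH:5][cH:7][cH:11][cH:4]1`, and its six ring carbons are C6, C8, C5, C7, C11 and C4.

Two bonds break, C6-C2 and C7-C3. Of these, C7-C3 ends at the carbon with the aryl ring, and C6-C2 ends at the methylene. C3-C2 rises to a double bond. C6-C8, C6-C4, C5-C7 and C7-C11, single on the left, gain double-bond character in the benzene ring. C8-C5 and C11-C4, double on the left, become ring bonds of benzene.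

The energies are electronic, in the gas phase; by reaction energy is meant the difference between the separate, relaxed molecules of the two sides; the geometries come from B3LYP-D3(BJ)/def2-SVP and stay the same at both levels. From B3LYP/def2-SVP to B3LYP-D3(BJ)/def2-SVP this step's reaction energy goes from -18.3 kcal/mol to -8.0 kcal/mol, a shift of +10.3 kcal/mol. Among the 174 steps counted for this class, shifts run from +7.2 kcal/mol to +9.3 kcal/mol in eight cases of ten, with a median of +8.0 kcal/mol; this step is among those counted and lies over that span. Given a further step of the class, the class's rule gives that step's reaction energy at B3LYP-D3(BJ)/def2-SVP as the one at B3LYP/def2-SVP plus 8.0 kcal/mol, with a margin of 1.3 kcal/mol (how far that span reaches from its median); the margin tells how well the one level can stand in for the other in this class, not how accurate either is. For this step the rule yields -18.3 kcal/mol plus 8.0 kcal/mol, that is -10.3 kcal/mol; the calculation at B3LYP-D3(BJ)/def2-SVP has -8.0 kcal/mol, a gap of 2.3 kcal/mol, outside the margin; without the median shift the two values lie 10.3 kcal/mol apart.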